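Bonds to sort out in `COC(=O)C1(C)CC[C:7](=[O+:2][O-:8])CC1>>COC(=O)C1(C)CC[C:7]2(CC1)[O:2][O:8]2`: C7-O8 forms, and C7-O2 drops to a single bond; no bond is drawn as breaking.

Left side first. The carbocycle is six-membered, and one ring carbon carries a methyl group and the ester group. Across the ring from that carbon sits C7, which is double-bonded to O2. O2 bears a formal plus charge and is also bonded to O8, the terminal oxygen, which bears a formal minus charge. O8 has O2 as its one neighbour on this side.

Now the right side. The formal charges are gone, and C7 carries both oxygens, which stay bonded to each other. The new ring is three-membered, and it shares one carbon with the six-membered ring. C7 is that shared carbon. The methyl group and the ester group are drawn alike on both sides. Both sides hold the same atoms, so this is a change within one molecule.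

The step drawn here, read from left to right, is a closure of a carbonyl oxide to a dioxirane.

Plan for these notes: walk the path from the reactant end to the product end and settle each open point in its place. Conventions to keep in mind: unless the sentence names something else, read every energy as electronic energy at B3LYP-D3(BJ)/def2-SVP in the gas phase and every barrier as measured from the minimum at the reactant end of the path. Likewise, the bond orders are of Wiberg's kind, in the IAO basis. The path has a single stage.

Where does the transition state lie?

The transition state comes at 7% of the stretch of the path in which the bonds change.

How far has the forming bond come at that point, and is the transition state early or late?

Early or late is judged here by the bond order: the forming bond has come 12% of its way at the transition state (early under 40%, late over 60%), which makes it early; the place on the way, in per cent of the stretch, is a second measure.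

How high is the climb to it?

The step carries a barrier of 22.3 kcal/mol at B3LYP-D3(BJ)/def2-SVP in the gas phase, in electronic energy, above the minimum at the reactant end of the path. Beside it stands a barrier of 19.7 kcal/mol at ωB97M-V/def2-TZVP//B3LYP-D3(BJ)/def2-SVP in the gas phase, in electronic energy, above the minimum at the reactant end of the path.

The bond to watch along the path is C7-O8.

24% of the way along the stretch of the path in which the bonds change, the electronic energy at B3LYP-D3(BJ)/def2-SVP in the gas phase lies 20.8 kcal/mol above the minimum at the reactant end of the path; C7-O8 measures 1.90 Å (bond order 0.50).

Where in the stretch does C7-O8 reach the midpoint of its change?

C7-O8 is half changed at 39% of the stretch of the path in which the bonds change.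

Once more the atoms C7 and O8.

77% of the way along the stretch of the path in which the bonds change, the electronic energy at B3LYP-D3(BJ)/def2-SVP in the gas phase lies 0.4 kcal/mol above the minimum at the reactant end of the path; C7-O8 measures 1.58 Å (bond order 0.83).

The point at 77% of that stretch is not the path's end: its energy stands 21.2 kcal/mol above the minimum at the product end of the path.

The calculation gives a reaction energy of -20.8 kcal/mol at B3LYP-D3(BJ)/def2-SVP in the gas phase, in electronic energy, between the minima at the two ends of the path.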